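Which number is meant when someone says "the barrier" of this step?

Good question, and the drawing is the place to begin: `Clc1cccc([C:6]#[CH:9])c1.C[B:5](Cl)[Cl:3]>>C[B:5](Cl)/[CH:9]=[C:6](/c1cccc(Cl)c1)[Cl:3]`. In the alkyne, C9 is the end carbon and still carries its hydrogen, while C6 carries the aromatic ring, which has a chlorine of its own in the meta position. On the other partner, B5 holds a methyl group and two chlorines, and Cl3 is the one that moves. Reading across the arrow, C9-B5 forms, C6-Cl3 forms and B5-Cl3 breaks. The methyl group and the second chlorine stay on B5. C9-C6 stands as a triple bond on the left and as a double bond on the right.

The step drawn here, read from left to right, is a haloboration of an alkyne, boron and the halogen adding to one side over four centres.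

Now your question splits in two. From which point is the climb counted? And what becomes of the number when the geometries stay as they are and only the method of the energy changes?

We need a convention to begin with: energies are given in electronic energy at ωB97M-V/def2-TZVP//B3LYP-D3(BJ)/def2-SVP in the gas phase and a barrier is counted from the separated molecules, unless something else is named. Counted that way, this saddle point lies at a 14.5 kcal/mol barrier above the separated molecules, in electronic energy at ωB97M-V/def2-TZVP//B3LYP-D3(BJ)/def2-SVP in the gas phase.

Two molecules can also meet and settle into a complex before they react, and that minimum is a starting point of its own. From there the calculation has a 19.0 kcal/mol barrier above the complex of the two partners, in electronic energy at ωB97M-V/def2-TZVP//B3LYP-D3(BJ)/def2-SVP in the gas phase.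

The gap between the two starting points can also be read on the level that produced the geometries. There, counted from the complex of the two partners the barrier in electronic energy at B3LYP-D3(BJ)/def2-SVP in the gas phase is 6.3 kcal/mol higher than counted from the separated molecules. Keep basis-set superposition in mind: with a double-zeta basis, partners that sit close use each other's basis functions, so the complex and the saddle point both come out a few kcal/mol too low relative to the separated molecules.

Now for your second question. Keep every structure and change the method alone: the barrier in electronic energy above the separated molecules in the gas phase, always with the saddle point and the minima on both sides as optimised at B3LYP-D3(BJ)/def2-SVP, comes to 10.2 kcal/mol at B3LYP-D3(BJ)/def2-SVP, 15.2 kcal/mol at B3LYP/6-31G(d), 8.1 kcal/mol at B3LYP-D3(BJ)/6-31G(d), 13.5 kcal/mol at ωB97X-D/def2-SVP and 14.5 kcal/mol at ωB97M-V/def2-TZVP.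

Each of these can be set against the level of the geometries, one at a time. Beginning with the version that has no D3(BJ) in its name, in electronic energy in the gas phase, the change from B3LYP-D3(BJ)/def2-SVP to B3LYP/6-31G(d)//B3LYP-D3(BJ)/def2-SVP raises the barrier, counted from the separated molecules, by 5.0 kcal/mol. Keeping D3(BJ) and changing the basis set, in electronic energy in the gas phase, the change from B3LYP-D3(BJ)/def2-SVP to B3LYP-D3(BJ)/6-31G(d)//B3LYP-D3(BJ)/def2-SVP lowers the barrier, counted from the separated molecules, by 2.1 kcal/mol. Keeping the basis set and changing the functional, in electronic energy in the gas phase, the change from B3LYP-D3(BJ)/def2-SVP to ωB97X-D/def2-SVP//B3LYP-D3(BJ)/def2-SVP raises the barrier, counted from the separated molecules, by 3.3 kcal/mol.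

That leaves the question of where the step leads, once the chlorine has arrived on C6 and boron sits on C9.

The path ends with a -11.3 kcal/mol reaction energy between the minima at the two ends of the path, in electronic energy at ωB97M-V/def2-TZVP//B3LYP-D3(BJ)/def2-SVP in the gas phase.

The same path also shows a -13.2 kcal/mol reaction energy between the minima at the two ends of the path, in electronic energy at B3LYP-D3(BJ)/def2-SVP in the gas phase.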